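The cyanomethyl member: `N#CC[C@@H:4]1[CH:2]=[CH:5][CH2:6][N:1]=[N:9]1>>N#CC/[CH:4]=[CH:2]/[CH:5]=[CH2:6].[N:1]#[N:9]`

The methyl member: `C[C@H:4]1[CH:2]=[CH:5][CH2:6][N:1]=[N:9]1>>C/[CH:4]=[CH:2]/[CH:5]=[CH2:6].[N:1]#[N:9]`

Read from left to right, both reactions drawn here are of one class: each is a retro-Diels-Alder loss of dinitrogen from a 3,6-dihydropyridazine to a diene.

Same in both: a six-membered ring running C4, C2, C5, C6, N1, N9, with N9 joined back to C4 and with double bonds at C2-C5 and N1-N9. C6 is a ring methylene; C4 carries one hydrogen and one substituent. Two bonds break in each reaction, C4-N9 and C6-N1, and no new bond joins atoms that were apart. The drawn bonds then rearrange: C4-C2 rises to a double bond, C5-C6 rises to a double bond, C2-C5 drops to a single bond, and N1-N9 becomes a triple bond. The one change: the cyanomethyl member has a cyanomethyl group on C4, the methyl member a methyl group. Either way, the group sits directly on a reacting atom, one that loses a bond. Products: dinitrogen from N1 and N9, plus an open-chain diene, C4 through C6, with the group on C4: hexa-3,5-dienenitrile for the cyanomethyl member, penta-1,3-diene for the methyl member.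

One set of geometries, from B3LYP-D3(BJ)/def2-SVP, serves both kinds of energy, and the harmonic frequencies come from there too; the level and the medium stay the same throughout: B3LYP-D3(BJ)/def2-SVP, in the gas phase; the zero of both barriers is the reactant at its lowest located minimum; two barriers that lie 1.0 kcal/mol or less apart count as too close to call; a zero-point-corrected energy holds the electronic energy and the zero-point energy of the harmonic vibrations.

In electronic energy the calculation gives 9.4 kcal/mol for the cyanomethyl member and 8.4 kcal/mol for the methyl member; the gap, 1.0 kcal/mol, is too close to call.

In the zero-point-corrected energy one finds a barrier of 7.8 kcal/mol for the cyanomethyl member and of 6.7 kcal/mol for the methyl member; the methyl member's is the lower by 1.1 kcal/mol.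

The barriers move by -1.6 kcal/mol for the cyanomethyl member and by -1.7 kcal/mol for the methyl member between electronic energy and the zero-point-corrected energy; with its sign, as the methyl member's barrier less the cyanomethyl member's, the gap reads -1.0 kcal/mol and then -1.1 kcal/mol: a move of 0.1 kcal/mol.

For the 315 pairs counted in this class, which 253 reactions make up, a single barrier moves by a median of 1.8 kcal/mol, the gap of a pair by a median of 0.1 kcal/mol, signs left aside; eight of ten gaps keep within 0.3 kcal/mol; where the gap is called in electronic energy, in 144 pairs, the order holds in the zero-point-corrected energy in 131, turns in none and is too close to call in 13; this pair is one of those counted.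

When a further pair of the class is taken up, what the gap is in electronic energy serves as the estimate in the zero-point-corrected energy, and 0.3 kcal/mol is what eight of ten keep within; a single barrier is another matter: its median move, 1.8 kcal/mol, is at least twice the gap's, 0.1 kcal/mol; how true the harmonic treatment is lies outside these numbers.

Here the gap moves by 0.1 kcal/mol and so lies within the 0.3 kcal/mol that eight of ten keep; too close to call in electronic energy, the pair's order is called in the zero-point-corrected energy: the methyl member has the lower barrier.

How often such an estimate holds was counted on some computed cases of the class; for further cases it may hold less often.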